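I read the drawing: `CS[C:2]([O:7][CH2:4][C:3](c1ccco1)=[CH2:8])=[S:1]>>CS[C:2](=[O:7])[S:1][CH2:8][C:3](c1ccco1)=[CH2:4]`. C2 carries the methylthio group, a double bond to S1 and a single bond to O7. O7 leads to the methylene carbon C4. C4 is joined to C3, and C3 bears the furan ring and the terminal alkene carbon C8. The furan ring therefore sits on the middle carbon of the allyl unit. The methylthio group sits next to S1 and O7.

I commit to what must change. S1-C8 forms. O7-C4 breaks. C2-O7 rises to a double bond, and S1-C2 drops to a single bond. C4-C3 rises to a double bond, and C3-C8 drops to a single bond.

The step drawn here, read from left to right, is a concerted [3,3] rearrangement of an O-allylic thiono compound to the S-allylic thiolo compound.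

At the transition state the reacting atoms form a ring of six atoms, and its shape is a boat.

I turn to what a forecaster reasoned from the structures alone. The forecaster reasoned that the soft thiocarbonyl sulfur should lower the barrier against an all-oxygen analogue. The forecaster expected the long carbon-sulfur bonds to loosen the ring. It reasoned that the boat should then cost less than in a compact carbon framework. It thought that the furan ring would neither help nor hurt the saddle point. The forecaster expected the boat shape to add a penalty to the barrier. The forecaster reasoned that the carbonyl should be stronger than the thiocarbonyl. It concluded that this gain would outweigh the lost carbon-oxygen single bond and that the step should run downhill.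

Now I need an energy. Unless something else is named, an energy here is an electronic energy at ωB97M-V/def2-TZVP on geometries from B3LYP-D3(BJ)/def2-SVP in the gas phase, and a barrier is counted from the reactant at its lowest located minimum. The calculation gives a barrier of 29.4 kcal/mol in electronic energy above the reactant at its lowest located minimum at ωB97M-V/def2-TZVP//B3LYP-D3(BJ)/def2-SVP in the gas phase. The blind forecast of 31.0 kcal/mol for the barrier in electronic energy above the reactant at its lowest located minimum at ωB97M-V/def2-TZVP//B3LYP-D3(BJ)/def2-SVP in the gas phase came out 1.6 kcal/mol too high, which counts as a hit.

That is one number for one saddle point, and I go on through the kinds of energy. Zero-point energy comes in with a barrier of 27.8 kcal/mol in electronic energy with zero-point energy above the reactant at its lowest located minimum at ωB97M-V/def2-TZVP//B3LYP-D3(BJ)/def2-SVP in the gas phase. Enthalpy brings a barrier of 27.6 kcal/mol in enthalpy above the reactant at its lowest located minimum at ωB97M-V/def2-TZVP//B3LYP-D3(BJ)/def2-SVP in the gas phase. For free energy I write down a barrier of 29.1 kcal/mol in free energy (harmonic, 1 atm) above the reactant at its lowest located minimum at ωB97M-V/def2-TZVP//B3LYP-D3(BJ)/def2-SVP in the gas phase.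

A standard state fixes the concentration of a dissolved species, or the pressure of a gas, to which a free energy refers.

With the molar standard state and the treatment of low modes I have a barrier of 28.6 kcal/mol in free energy (low modes after Grimme, 1 M) above the reactant at its lowest located minimum at ωB97M-V/def2-TZVP//B3LYP-D3(BJ)/def2-SVP in the gas phase.

Now I keep the geometries and change the method. Keeping the structures of the saddle point and of the minima on both sides as B3LYP-D3(BJ)/def2-SVP gave them, the barrier in electronic energy above the reactant at its lowest located minimum in the gas phase is 24.3 kcal/mol at B3LYP-D3(BJ)/def2-SVP, 23.7 kcal/mol at B3LYP-D3(BJ)/6-31G(d), 30.7 kcal/mol at M06-2X/6-31G(d), 30.1 kcal/mol at ωB97X-D/def2-TZVP and 29.4 kcal/mol at ωB97M-V/def2-TZVP. Set against B3LYP-D3(BJ)/def2-SVP, M06-2X/6-31G(d)//B3LYP-D3(BJ)/def2-SVP raises the barrier, counted from the reactant at its lowest located minimum, by 6.4 kcal/mol, both in electronic energy in the gas phase.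

I change the medium last. Going from the gas phase to the SMD (solvation model based on density) continuum model of toluene at B3LYP-D3(BJ)/def2-SVP, in electronic energy, moves the barrier, counted from the reactant at its lowest located minimum, by 0.8 kcal/mol, which counts as about the same. Next, going from the gas phase to the SMD (solvation model based on density) continuum model of acetonitrile at B3LYP-D3(BJ)/def2-SVP, in electronic energy, lowers the barrier, counted from the reactant at its lowest located minimum, by 1.8 kcal/mol.

Where does the step lead? The step has a reaction energy of -13.6 kcal/mol in electronic energy between the minima at the two ends of the path at ωB97M-V/def2-TZVP//B3LYP-D3(BJ)/def2-SVP in the gas phase. The two molecules show a reaction energy of -16.0 kcal/mol in electronic energy between the separate, relaxed molecules of the two sides at ωB97M-V/def2-TZVP//B3LYP-D3(BJ)/def2-SVP in the gas phase. The blind forecast of -15.0 kcal/mol for the reaction energy in electronic energy between the separate, relaxed molecules of the two sides at ωB97M-V/def2-TZVP//B3LYP-D3(BJ)/def2-SVP in the gas phase came out 1.0 kcal/mol too high, which counts as a hit.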